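Let us start with what stands on the board. The reactant `[H]/N=C1/[C-:1](C)[C@@:4](N)(O)[N+:7]1=C` holds a ring of four atoms: C1, C4, N7 and the carbon that carries the exocyclic imine. C1 bears a methyl group and a formal negative charge. C4 bears an amino group and a hydroxyl group, and it is bonded to both C1 and N7. N7 carries a formal positive charge and a double bond to an outside methylene group.

Now the product, `[H]/N=C(/[C:1](C)=[C:4](\N)O)[N:7]=C`. It is an open chain. C4-N7 breaks, and C4-C1 rises to a double bond. The two formal charges are gone from the drawing, and N7 keeps its methylene group and its link to the imine carbon. At the saddle point the reacting atoms form a ring of four atoms.

The saddle point and the minima on both sides of it were optimised at B3LYP-D3(BJ)/def2-SVP in the gas phase, and every other level we look at is a single point on those structures. What do we want to know? How high is the climb for opening this ring? How does that number read when we go through the other levels, one after another? And what does the opening give back between the two minima?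

One convention before any number goes on the board: energies are given in electronic energy at B3LYP-D3(BJ)/def2-SVP in the gas phase, unless something else is named, and a barrier is counted from the minimum at the reactant end of the path.

We take the barriers in one line, going along the names of the levels: keeping the structures of the saddle point and of the minima on both sides as B3LYP-D3(BJ)/def2-SVP gave them, the barrier in electronic energy above the minimum at the reactant end of the path in the gas phase is 7.8 kcal/mol at B3LYP-D3(BJ)/def2-SVP, 7.7 kcal/mol at B3LYP/def2-SVP, 9.9 kcal/mol at M06-2X/def2-TZVP and 8.8 kcal/mol at ωB97M-V/def2-TZVP.

Next the reaction energies, in the same order. For the geometry's own level the calculation finds a reaction energy of -41.7 kcal/mol in electronic energy between the minima at the two ends of the path at B3LYP-D3(BJ)/def2-SVP in the gas phase. Beside it we write a reaction energy of -41.3 kcal/mol in electronic energy between the minima at the two ends of the path at B3LYP/def2-SVP//B3LYP-D3(BJ)/def2-SVP in the gas phase. Then comes a reaction energy of -41.6 kcal/mol in electronic energy between the minima at the two ends of the path at M06-2X/def2-TZVP//B3LYP-D3(BJ)/def2-SVP in the gas phase. The fourth entry in this column is a reaction energy of -41.6 kcal/mol in electronic energy between the minima at the two ends of the path at ωB97M-V/def2-TZVP//B3LYP-D3(BJ)/def2-SVP in the gas phase.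

Now we go back to the barrier and set each of the other levels against the geometry's own level, for this one saddle point. We begin where the names stand closest: in electronic energy in the gas phase, the change from B3LYP-D3(BJ)/def2-SVP to B3LYP/def2-SVP//B3LYP-D3(BJ)/def2-SVP moves the barrier, counted from the minimum at the reactant end of the path, by 0.1 kcal/mol, which counts as about the same. For the next level in our row, in electronic energy in the gas phase, the change from B3LYP-D3(BJ)/def2-SVP to M06-2X/def2-TZVP//B3LYP-D3(BJ)/def2-SVP raises the barrier, counted from the minimum at the reactant end of the path, by 2.0 kcal/mol. And for the remaining one, in electronic energy in the gas phase, the change from B3LYP-D3(BJ)/def2-SVP to ωB97M-V/def2-TZVP//B3LYP-D3(BJ)/def2-SVP moves the barrier, counted from the minimum at the reactant end of the path, by 1.0 kcal/mol, which counts as about the same.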